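One bond has to be made and one has to be broken in `C/[N:8]=[C:1](C)/[CH:5]=[C:4](/C)[O:2][C:3](=O)CC#N>>C[N:8](/[C:1](C)=[CH:5]\[C:4](C)=[O:2])[C:3](=O)CC#N`: N8-C3 forms and O2-C3 breaks. Is that the whole change? Read the chain that links the two atoms. In the reactant, N8 is double-bonded to C1, C1 is single-bonded to C5, C5 is double-bonded to C4, and C4 is single-bonded to O2. The product has these four links the other way round. C1-C5 rises to a double bond and C4-O2 rises to a double bond. N8-C1 drops to a single bond and C5-C4 drops to a single bond. C3 keeps its carbonyl oxygen and its methylene group with the cyano group; its partner changes from O2 to N8. As drawn, from left to right, this step is a 1,5-shift of an acyl group from oxygen to nitrogen.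

What has to be known about this step? How high is the barrier between the two sides? What is the reaction energy? And how far does each number differ from level to level?

The saddle point and the minima on both sides were optimised at B3LYP-D3(BJ)/def2-SVP in gas phase. Those structures stay fixed from here on, and every other level below is a single-point energy on them.

A sceptic starts with the geometry's own level. Barriers are counted from the reactant at its lowest located minimum; unless something else is named they are given in electronic energy, in the gas phase, at B3LYP-D3(BJ)/def2-SVP. The calculation has the step cross a 2.5 kcal/mol barrier in electronic energy above the reactant at its lowest located minimum at B3LYP-D3(BJ)/def2-SVP in the gas phase. For the balance of the step, it gives a reaction energy of -13.5 kcal/mol in electronic energy between the separate, relaxed molecules of the two sides at B3LYP-D3(BJ)/def2-SVP in the gas phase.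

Begin with B3LYP/def2-SVP, which keeps the basis set of the geometry's level. What barrier comes out? The step faces a 3.0 kcal/mol barrier in electronic energy above the reactant at its lowest located minimum at B3LYP/def2-SVP//B3LYP-D3(BJ)/def2-SVP in the gas phase. And the balance? Here it is a reaction energy of -11.8 kcal/mol in electronic energy between the separate, relaxed molecules of the two sides at B3LYP/def2-SVP//B3LYP-D3(BJ)/def2-SVP in the gas phase. How large is the shift? In electronic energy in the gas phase, the change from B3LYP-D3(BJ)/def2-SVP to B3LYP/def2-SVP//B3LYP-D3(BJ)/def2-SVP moves the barrier, counted from the reactant at its lowest located minimum, by 0.5 kcal/mol, which counts as about the same.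

Now a change of basis set, to B3LYP-D3(BJ)/6-31G(d). The step here faces a 3.1 kcal/mol barrier in electronic energy above the reactant at its lowest located minimum at B3LYP-D3(BJ)/6-31G(d)//B3LYP-D3(BJ)/def2-SVP in the gas phase. Beside that barrier stands a reaction energy of -12.8 kcal/mol in electronic energy between the separate, relaxed molecules of the two sides at B3LYP-D3(BJ)/6-31G(d)//B3LYP-D3(BJ)/def2-SVP in the gas phase. What is the shift this time? In electronic energy in the gas phase, the change from B3LYP-D3(BJ)/def2-SVP to B3LYP-D3(BJ)/6-31G(d)//B3LYP-D3(BJ)/def2-SVP moves the barrier, counted from the reactant at its lowest located minimum, by 0.6 kcal/mol, which counts as about the same.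

The remaining three levels each bring another functional and another basis set. Take PBE0-D3(BJ)/def2-TZVP. The calculation yields a 1.3 kcal/mol barrier in electronic energy above the reactant at its lowest located minimum at PBE0-D3(BJ)/def2-TZVP//B3LYP-D3(BJ)/def2-SVP in the gas phase. Its balance comes to a reaction energy of -13.3 kcal/mol in electronic energy between the separate, relaxed molecules of the two sides at PBE0-D3(BJ)/def2-TZVP//B3LYP-D3(BJ)/def2-SVP in the gas phase. Which way does the shift go? In electronic energy in the gas phase, the change from B3LYP-D3(BJ)/def2-SVP to PBE0-D3(BJ)/def2-TZVP//B3LYP-D3(BJ)/def2-SVP lowers the barrier, counted from the reactant at its lowest located minimum, by 1.2 kcal/mol.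

Next is ωB97M-V/def2-TZVP. The step crosses a 3.7 kcal/mol barrier in electronic energy above the reactant at its lowest located minimum at ωB97M-V/def2-TZVP//B3LYP-D3(BJ)/def2-SVP in the gas phase. For the balance there is a reaction energy of -12.3 kcal/mol in electronic energy between the separate, relaxed molecules of the two sides at ωB97M-V/def2-TZVP//B3LYP-D3(BJ)/def2-SVP in the gas phase. And the direction of the shift? In electronic energy in the gas phase, the change from B3LYP-D3(BJ)/def2-SVP to ωB97M-V/def2-TZVP//B3LYP-D3(BJ)/def2-SVP raises the barrier, counted from the reactant at its lowest located minimum, by 1.2 kcal/mol.

The last of the three assigns the step a 3.1 kcal/mol barrier in electronic energy above the reactant at its lowest located minimum at ωB97X-D/6-311+G(d,p)//B3LYP-D3(BJ)/def2-SVP in the gas phase. Its balance is a reaction energy of -14.7 kcal/mol in electronic energy between the separate, relaxed molecules of the two sides at ωB97X-D/6-311+G(d,p)//B3LYP-D3(BJ)/def2-SVP in the gas phase. What remains is the last shift. In electronic energy in the gas phase, the change from B3LYP-D3(BJ)/def2-SVP to ωB97X-D/6-311+G(d,p)//B3LYP-D3(BJ)/def2-SVP moves the barrier, counted from the reactant at its lowest located minimum, by 0.6 kcal/mol, which counts as about the same.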